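Take `C=C(C)N(N)[CH:10](C)[OH:11]>>C=C(C)N(N)[C:10](C)=[O:11].[H][H]` as the first reaction and `N[C:2]1=[N:9][CH2:5][CH2:8]1>>[CH2:5]=[CH2:8].N[C:2]#[N:9]` as the second reaction. When a drawing lands on my desk, I go to the named atoms and ask what each one is. In the first reaction the labels fall on one carbon and the oxygen bonded to it. C10 is a saturated carbon bearing four different things: a methyl group, a nitrogen, the oxygen O11 and the hydrogen H10. O11 is a hydroxyl oxygen, and H11 is the hydrogen on it. The nitrogen on C10 carries no label. It bears an amino group and an isopropenyl group, and both of those stand outside the change.

In the second reaction the labels fall on a ring. C2 is a ring carbon with an amino group on it, and a double bond joins it to the ring nitrogen N9. C5 and C8 are the two methylene carbons: C5 is bonded to N9, C8 is bonded to C2, and C5 is bonded to C8. That closes a ring of four atoms, with C2, N9, C5 and C8 as its members.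

Now I want to know what leaves and what stays. Reading the hydroxyl compound across the arrow, C10-H10 breaks, O11-H11 breaks and H11-H10 forms. C10-O11 rises to a double bond. The two hydrogens come off neighbouring atoms and end up bonded to each other as a hydrogen molecule. The carbon C10 ends as a carbonyl carbon, and with its methyl group it makes an acetyl group on the same nitrogen. On the page this is the loss of hydrogen from an alcohol carbon, with no reagent drawn. The isopropenyl group and the amino group come through as they were.

Reading the ring compound across the arrow, C8-C2 breaks and C5-N9 breaks. Those two ring bonds share no atom. C5-C8 rises to a double bond, and C2-N9, drawn double at the start, is drawn triple at the end. The ring is gone. C5 and C8 leave as ethene, and C2 and N9 leave as cyanamide, with the amino group still on C2. Read backwards, the drawing is ethene added across the triple bond of cyanamide.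

Side by side, the drawings have some things in common. Each molecule bears an amino group, on a nitrogen in the first reaction and on a ring carbon in the second reaction, and in neither does that group take part. Each reaction ends with a multiple bond that was not there at the start: a carbon-oxygen double bond in the first reaction, a carbon-carbon double bond in the second reaction. The differences are just as plain. The first reaction starts from an open chain with a carbon-carbon double bond already in place, and the second reaction starts from a small ring. Oxygen appears in the first reaction alone. The first reaction breaks no bond between heavy atoms, and the second reaction breaks two.

The hydrogens are worth placing too. In the hydroxyl compound they sit on the two methyl groups, the methylene end of the double bond, the amino group, C10 and O11. In the ring compound they sit on C5, C8 and the amino group.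

With both drawings on the page, in the first reaction a hydrogen is among the atoms whose bonds form or break, in the second reaction none is; both start from one molecule and end as more than one; the two are paired because their electronic barriers lie within 5.0 kcal/mol, their heavy atoms within three, they share no molecule and are not of one class. At the transition state of each reaction the reacting atoms form a ring of four atoms.

Each barrier is counted from the minimum at the reactant end of the path; all stand at ωB97M-V/def2-TZVP on geometries from B3LYP-D3(BJ)/def2-SVP in the gas phase. Temperature 298.15 K; zero-point and thermal terms from a frequency calculation at B3LYP-D3(BJ)/def2-SVP.

From electronic energy to free energy, the first reaction's barrier in kcal/mol reads 75.6 (electronic energy), 67.9 (zero-point energy added), 68.2 (enthalpy), 67.8 (free energy, harmonic, 1 atm), 67.7 (free energy, low modes after Grimme, 1 M). The barrier of the second reaction, kind by kind, in kcal/mol: 74.3 (electronic energy), 70.8 (with zero-point energy), 71.3 (enthalpy), 70.3 (free energy, harmonic, 1 atm), 70.3 (free energy, low modes after Grimme, 1 M).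

Moving the standard state from 1 atm to 1 M leaves both free-energy barriers as they are: in each reaction one species goes in and one saddle point comes out. Apart from the standard state, the last step moves the first reaction's barrier by -0.1 and the second's by 0.0 kcal/mol: the low modes' treatment after Grimme.

In electronic energy the first reaction's barrier is the higher by 1.3 kcal/mol; in free energy (low modes after Grimme, 1 M) the second reaction's is, by 2.6 kcal/mol: the order has turned round. Zero-point energy gives -4.2, the step to enthalpy -0.2, the step to free energy +0.6 and the last step -0.1 kcal/mol to the first reaction's barrier less the second's; a plus raises the first reaction's barrier against the second's. Of the four steps zero-point energy moves the gap most; in 81 of every 100 pairs of this kind (a hydrogen at the changing bonds in one reaction alone; both from one molecule to more than one) chosen as this one is, computed alike, in which one step leads at all, the same step leads; zero-point energy and the step to free energy pull against each other. Adding zero-point energy moves the first reaction's barrier by -7.7 and the second reaction's by -3.5 kcal/mol: the first reaction's step is the lower.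

In the drawing, C10-H10 ties H10 to the carbon that also bears the hydroxyl group, the methyl group and the nitrogen. The drawings show twelve bonds to hydrogen at the start of the first reaction and six at the start of the second. Above 2,500 cm-1 the first reaction has twelve modes in the reactant and ten at the saddle point, the second six and six; in both the first count equals the number of bonds to hydrogen atoms; C10-H10 and O11-H11, the two bonds to hydrogen that break in the first reaction, stand beside two such modes that are missing at its saddle point; the second reaction has no bond to hydrogen that breaks and keeps every such mode. Of the two zero-point steps the modes above 2,500 cm-1 give -9.8 in the first reaction and +0.8 kcal/mol in the second, the lower in the first reaction; all other modes together give +2.1 in the first and -4.3 kcal/mol in the second. As in 82 of 100 pairs of this kind, the reaction with a hydrogen among the atoms whose bonds form or break has the lower zero-point step; this share is counted over all pairs of the kind, and asks only which zero-point step is the lower. The modes above 2,500 cm-1 are the stretches of the bonds to hydrogen; in the first reaction the two bonds to hydrogen that break have no such stretch at the saddle point, and these stretches' zero-point energy comes off the barrier; of the gap of 10.6 kcal/mol that the modes above 2,500 cm-1 put between the two zero-point steps, all other modes together close 6.4 kcal/mol again.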